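Which bonds have to be made and broken in `c1coc(-c2cc[n:5][c:3]([N:8]=[N+:6]=[N-:9])c2)c1>>c1coc(-c2cc[n:5]3[n:9][n:6][n:8][c:3]3c2)c1`, and what barrier does the step carry?

As drawn, from left to right, this step is an azide-tetrazole ring closure.

One bond has to be made, N5-N9, and none has to be broken. The reactant `[N-:9]=[N+:6]=[N:8][c:3]1cc(-c2ccco2)cc[n:5]1` is a pyridine ring with N5 as its ring nitrogen. C3, the ring carbon next to N5, bears the azide group through N8. The azide chain runs from N8 to the central N6, which carries the formal plus charge, and on to the terminal N9, which carries the formal minus charge. N5 bears no substituent and no formal charge. The ring carbon opposite N5 bears a furan ring, joined through the furan carbon next to its oxygen. The new N5-N9 bond closes the azide chain onto the ring nitrogen. In the product `c1coc(-c2cc[n:5]3[n:9][n:6][n:8][c:3]3c2)c1`, a five-membered ring of N5, N9, N6, N8 and C3 shares N5 and C3 with the six-membered ring. N5 now has three ring bonds, and the formal charges are gone. C3-N8 gains double-bond character.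

Both barriers are electronic energies in the gas phase, counted from the reactant at its lowest located minimum, on geometries from B3LYP-D3(BJ)/def2-SVP. -3.5 kcal/mol: by so much this step's barrier moves from M06-2X/def2-TZVP, 23.6 kcal/mol, to ωB97M-V/def2-TZVP, 20.1 kcal/mol. In its class 430 steps are computed alike, median move -3.4 kcal/mol; eight of ten are found in the span from -3.6 kcal/mol to -2.9 kcal/mol: this step lies inside that span. For a next step computed alike, put the ωB97M-V/def2-TZVP barrier at the M06-2X/def2-TZVP barrier plus the class's median, allowance 0.5 kcal/mol: in the class itself that held for eight of ten or more of the steps. Left as it stands, this step's 23.6 kcal/mol at M06-2X/def2-TZVP lies 3.5 kcal/mol from its barrier at ωB97M-V/def2-TZVP; once the median is added the distance is 0.1 kcal/mol (the sum: 20.2 kcal/mol): within the allowance. This step belongs to the 430 steps counted.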